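What exactly changes between the two sides of this step, and what number goes with it?

Start with the groups on the reacting atoms, which you can read straight off the drawing: `C[C:4](=[CH2:7])[C:8](F)=[CH2:9].CC[CH:3]=[O:6]>>CC[C@H:3]1[CH2:7][C:4](C)=[C:8](F)[CH2:9][O:6]1`. As drawn, from left to right, this step is a hetero-Diels-Alder reaction of a diene with a heterodienophile.

The diene `[CH2:7]=[C:4](C)[C:8](=[CH2:9])F` is a chain of four carbons running C7, C4, C8, C9, with one double bond between C7 and C4 and another between C8 and C9. Its two outer carbons, C7 and C9, are methylene ends. C4 bears a methyl group, and C8 bears a fluorine atom. The partner, `CC[CH:3]=[O:6]`, is propanal: its carbonyl carbon C3 bears the ethyl group, and O6 is its carbonyl oxygen.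

The product side holds one molecule, `CC[C@H:3]1[CH2:7][C:4](C)=[C:8](F)[CH2:9][O:6]1`, a six-membered ring with one oxygen atom in it. Two bonds are new there. C7-C3 forms between a methylene end and the carbonyl carbon, and C9-O6 forms between the other methylene end and the carbonyl oxygen. The old double bonds give way as well: C3-O6 drops to a single bond, as do C7-C4 and C8-C9. C4-C8, drawn single in the diene, rises to a double bond. C3 is a stereocentre in the product, and the drawing gives it one configuration.

Each reaction energy is the difference between the separate, relaxed molecules of the two sides: what the product side has, less what the reactant side has; the level is B3LYP-D3(BJ)/def2-SVP in the gas phase, for geometries and harmonic frequencies too; in this class two molecules become one. This step's reaction energy is -25.8 kcal/mol in electronic energy and -20.7 kcal/mol with zero-point energy: a correction of +5.1 kcal/mol. The correction is a change in zero-point energy, the energy that every vibration keeps even at absolute zero: where two molecules join, part of their translation and rotation turns into new vibrations, which add to the product side's zero-point energy. Over 22,029 computed steps of every class in which two molecules become one (up to 28 non-hydrogen atoms), the corrections centre on a median of +4.5 kcal/mol, with four in five between +3.4 kcal/mol and +5.6 kcal/mol; for a similar step of a class not counted here: add 4.5 kcal/mol to its electronic reaction energy; margin 1.1 kcal/mol. That margin comes from the classes counted, most of them cycloadditions, and holds less often outside them. In this class by itself 648 steps are counted: a median correction of +5.0 kcal/mol, with four in five from +3.4 kcal/mol to +5.7 kcal/mol; the step told here stands inside that range. To estimate the reaction energy with zero-point energy of a further step of this class, add 5.0 kcal/mol to its electronic reaction energy and allow 1.6 kcal/mol, as far as that range reaches from the median; the margins told here describe the correction's spread, not the reaction energy's accuracy. For this step the count of molecules alone leads to -21.3 kcal/mol, the calculation to -20.7 kcal/mol: a gap of 0.6 kcal/mol, inside the count's margin of 1.1 kcal/mol. The class's rule, worked likewise: -25.8 kcal/mol plus 5.0 kcal/mol gives -20.8 kcal/mol, 0.1 kcal/mol from the computed -20.7 kcal/mol, inside the class's margin of 1.6 kcal/mol; of the two the class's rule lands nearer.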